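What barrier does this hydrogen shift have in two kinds of calculation, and what do I allow for on a next step of the same sort?

Begin with the groups on and next to the reacting atoms, as drawn: `O=[C:5]1C[CH:9]=[CH:2][CH2:6][NH:1]1>>O=[C:5]1C[CH:9]=[CH:2][CH-:6][NH2+:1]1`. A hydrogen-nitrogen bond forms and a carbon-hydrogen bond breaks: this step and the other members of its class, steps that start from one molecule, taken from two public data sets and computed anew, share this pattern of bonds. Of a structure only the changing bonds, and which of them have an atom in common, decide on membership; 9 non-hydrogen atoms is the largest member's size.

The reactant is a neutral six-membered ring of five carbon atoms and one nitrogen atom, a cyclic amide. N1 is the amide nitrogen: it bears one hydrogen, and its two ring neighbours are the carbonyl carbon C5 and the methylene carbon C6. C6 bears two hydrogens, of which H6 is the reacting one, and its other ring neighbour is C2. C2 and C9 are the two ends of a carbon-carbon double bond, which places C6 directly beside an alkene carbon. Beyond C9 a second ring methylene group stands between the double bond and C5. C6 and N1 are directly bonded, so H6 passes between neighbouring atoms: the C6-H6 bond breaks and the N1-H6 bond forms in the same step. What is new in the product is a pair of formal charges on adjacent atoms: N1 now bears two hydrogens and a positive charge, and C6 bears one hydrogen and a negative charge.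

Geometries from B3LYP-D3(BJ)/def2-SVP; on them electronic energies in the gas phase, barriers from the minimum at the reactant end of the path. -0.7 kcal/mol: by so much this step's barrier moves from B3LYP/def2-SVP, 83.9 kcal/mol, to B3LYP-D3(BJ)/def2-SVP, 83.2 kcal/mol. Among the 223 steps of its class computed alike the median move is -0.2 kcal/mol; between -0.6 kcal/mol and +0.2 kcal/mol lie eight of ten: this step lies under the lower end of that span. In the median the class hardly moves, by -0.2 kcal/mol: what matters is the allowance; for a next step computed alike expect the barrier at B3LYP-D3(BJ)/def2-SVP within 0.4 kcal/mol of its barrier at B3LYP/def2-SVP plus the class's median: of the steps counted, eight of ten or more bear that out. Left as it stands, this step's 83.9 kcal/mol at B3LYP/def2-SVP lies 0.7 kcal/mol from its barrier at B3LYP-D3(BJ)/def2-SVP; the class's median added gives a sum of 83.7 kcal/mol, 0.5 kcal/mol away: outside the allowance. This step is itself among the 223 steps counted.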